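`c1ccc(O/[CH:1]=[CH:7]/[O:9][CH2:8][C:4]#[CH:3])cc1>>c1ccc(O[C@@H:1]([CH:3]=[C:4]=[CH2:8])[CH:7]=[O:9])cc1`

`Clc1ccccc1/[CH:1]=[CH:7]/[O:9][CH2:8][C:4]#[CH:3]>>Clc1ccccc1[C@@H:1]([CH:3]=[C:4]=[CH2:8])[CH:7]=[O:9]`

The pair shown is made of two reactions of a single class: from left to right as drawn, a propargyl Claisen-type [3,3]-sigmatropic rearrangement to an allene each time.

The phenoxy member and the 2-chlorophenyl member are both built on the same chain of six atoms, with C1, C7, O9, C8, C4 and C3 in that sequence. On the left-hand side of each reaction stands one open-chain molecule: C1 and C7 share a double bond, O9 bridges C7 and C8, and C4 and C3 share a triple bond that ends the chain at a terminal carbon. On the right-hand side stands again one molecule, now with a new C1-C3 bond, and the O9-C8 bond is gone. C7-O9 is a double bond there, an aldehyde carbonyl, and C1-C7 is a single bond. C4-C3 is a double bond and C8-C4 is a double bond as well, so C3, C4 and C8 make up an allene attached to C1 through C3. The one group that is changed sits on C1 on both sides, an atom whose bonds change. In the phenoxy member an oxygen joins C1 to an unsubstituted benzene ring. In the 2-chlorophenyl member a ring carbon is bonded to C1 directly, and the chlorine stands on the adjacent ring carbon.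

The level B3LYP-D3(BJ)/def2-SVP and the gas phase are common to the four reaction energies; two reaction energies within 1.0 kcal/mol of each other are too close to call; otherwise the more negative one is named as the lower; neither kind of energy has structures of its own: structures and harmonic frequencies are those of B3LYP-D3(BJ)/def2-SVP; both reaction energies are defined alike: the difference between the reactant and the product, each at its lowest located minimum, with the left-hand side subtracted; each free energy is that of ideal gases at 1 atm and 298.15 K.

The phenoxy member has a reaction energy of -25.3 kcal/mol in electronic energy, the 2-chlorophenyl member one of -21.0 kcal/mol: the phenoxy member is lower in reaction energy by 4.3 kcal/mol.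

For the reaction energy in free energy the calculation returns -26.4 kcal/mol for the phenoxy member and -21.9 kcal/mol for the 2-chlorophenyl member; the two differ by 4.5 kcal/mol, with the phenoxy member the lower.

Subtracting the phenoxy member's reaction energy from the 2-chlorophenyl member's gives the energy of a formal exchange: the 2-chlorophenyl member's reaction forwards, the phenoxy member's backwards.

Between electronic energy and free energy the shifts in reaction energy are -1.1 kcal/mol for the phenoxy member, -0.9 kcal/mol for the 2-chlorophenyl member: the difference goes from +4.3 kcal/mol to +4.5 kcal/mol, a change of 0.2 kcal/mol.

For 79 pairs from 54 reactions of the class, a pair's difference changes by a median of 0.9 kcal/mol, against 1.2 kcal/mol for a reaction energy alone, both as sizes; in eight pairs out of ten the change is 1.5 kcal/mol or less; a lower member can be named in electronic energy in 69 pairs: in free energy the same member is lower in 67, the other in none, and the call is too close in 2; that count includes this pair.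

On a further pair from this class, no correction is applied: the difference in electronic energy is taken over in free energy, and eight times out of ten that misses by 1.5 kcal/mol or less; the lower member stays the lower in 67 of 69 pairs that can be ranked; for a single reaction energy the median shift is 1.2 kcal/mol, above the difference's 0.9 kcal/mol yet under two times that; whether the harmonic treatment is right in itself, these counts do not say.

This pair's own difference changes by 0.2 kcal/mol between the two settings, within the rule's 1.5 kcal/mol; the phenoxy member stays the lower member, in electronic energy and in free energy.

How often such an estimate holds was counted on some computed cases of the class; for further cases it may hold less often.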